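Let us read the drawing, you and I, and only then look at any number. The starting material is `CN(C)[C:8](=[CH2:6])[O:1][CH2:2]/[CH:7]=[CH:9]/CO`. Look at C8: it carries a dimethylamino group, a terminal methylene C6 through a double bond, and the oxygen O1. O1 is tied to the methylene C2, C2 to C7, and C7 is doubly bonded to C9, which bears a hydroxymethyl group. The product is `CN(C)[C:8]([CH2:6][C@@H:9](CO)[CH:7]=[CH2:2])=[O:1]`. What has happened between the two drawings? C6-C9 forms and O1-C2 breaks. Around them the double bonds shift: C8-O1 rises to a double bond, and C2-C7 rises to a double bond, while C6-C8 drops to a single bond, and C7-C9 drops to a single bond. C8 ends as the carbon of a dimethylamide group, C2 as the end of a vinyl group, and C9 as a stereocentre holding the hydroxymethyl group.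

Count the atoms that take part: O1, C2, C7, C9, C6, C8. At the transition state the reacting atoms form a ring of six atoms, and its shape is a chair.

Now the questions you want to carry along the path. How high is the barrier? Where on the path does the transition state lie? Do the new carbon-carbon bond and the old carbon-oxygen bond change together, or one after the other?

Two conventions come in here. On the energies, energies are given in electronic energy at B3LYP-D3(BJ)/def2-SVP in the gas phase, unless something else is named, and a barrier is counted from the minimum at the reactant end of the path. On the bonds, the bond orders are of Wiberg's kind, in the IAO basis.

Start on the reactant side and keep your eye on the two ends of the ring, the gap between C6 and C9 and the link between O1 and C2. 26% into the stretch of the path in which the bonds change, the electronic energy at B3LYP-D3(BJ)/def2-SVP in the gas phase stands at 18.4 kcal/mol above the minimum at the reactant end of the path; C6-C9 is 2.54 Å long (bond order 0.19), O1-C2 is 1.80 Å long (0.57).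

Where is the top? According to the calculation, the transition state lies at 36% of the stretch of the path in which the bonds change. The climb to it comes out as a barrier in electronic energy above the minimum at the reactant end of the path at B3LYP-D3(BJ)/def2-SVP in the gas phase that comes to 19.7 kcal/mol. A single-point energy on the same geometries gives a barrier in electronic energy above the minimum at the reactant end of the path at ωB97M-V/def2-TZVP//B3LYP-D3(BJ)/def2-SVP in the gas phase that comes to 24.5 kcal/mol.

What about the sequence of the two bonds? Followed from end to end, along the path C6-C9 lags behind O1-C2.

Now go on to the product side and look at the same two distances once again, this time asking what remains of the contact between O1 and C2 and how the carbon-carbon bond stands. 97% into the stretch of the path in which the bonds change, the electronic energy at B3LYP-D3(BJ)/def2-SVP in the gas phase stands at 14.1 kcal/mol below the minimum at the reactant end of the path; C6-C9 is 1.70 Å long (bond order 0.90), O1-C2 is 2.43 Å long (0.04).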